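Start with what sits around the reacting atoms in this reaction: `CO[C:4](=O)[CH-:8][N+:2](C)(C)[CH2:1][C:9](Cl)=[CH2:7]>>CO[C:4](=O)[C@H:8]([CH2:7][C:9](Cl)=[CH2:1])[N:2](C)C`. What do you see on the left? C8 carries the formal negative charge, and it bears the ester group through C4. Its neighbour N2 carries the formal positive charge, with two methyl groups and the chain that begins at C1. Walk along that chain: C1 is a methylene group, C9 holds the chlorine, and C7 is the methylene end, joined to C9 by the double bond. Now look at the right side. What has changed? C7-C8 forms and C1-N2 breaks, so the chain is now bound to C8 through C7. C9-C1 rises to a double bond, and C7-C9 drops to a single bond. The chlorine stays on C9, and N2 is a neutral nitrogen that keeps its two methyl groups.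

As drawn, from left to right, this step is a [2,3]-sigmatropic rearrangement of an allylic sulfonium or ammonium ylide.

You have the saddle point and the minima on both sides from an optimisation at B3LYP-D3(BJ)/def2-SVP in the gas phase. Two things are open. How high is the barrier at that level, and how far does the number differ at other levels?

From here on, unless the sentence names something else, read every energy as electronic energy at B3LYP-D3(BJ)/def2-SVP in the gas phase and every barrier as measured from the reactant at its lowest located minimum.

Start with the level of the optimisation. There the calculation gives a 9.9 kcal/mol barrier at B3LYP-D3(BJ)/def2-SVP in the gas phase, in electronic energy, above the reactant at its lowest located minimum. What about the step as a whole? It comes out with a reaction energy of -38.8 kcal/mol at B3LYP-D3(BJ)/def2-SVP in the gas phase, in electronic energy, between the reactant and the product, each at its lowest located minimum.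

Now keep the functional and swap the basis set, with a single point at B3LYP-D3(BJ)/6-31G(d). How high is the saddle point now? You find a 9.8 kcal/mol barrier at B3LYP-D3(BJ)/6-31G(d)//B3LYP-D3(BJ)/def2-SVP in the gas phase, in electronic energy, above the reactant at its lowest located minimum. The whole step comes to a reaction energy of -39.5 kcal/mol at B3LYP-D3(BJ)/6-31G(d)//B3LYP-D3(BJ)/def2-SVP in the gas phase, in electronic energy, between the reactant and the product, each at its lowest located minimum. How far is that barrier from the starting value? Set against B3LYP-D3(BJ)/def2-SVP, B3LYP-D3(BJ)/6-31G(d)//B3LYP-D3(BJ)/def2-SVP moves the barrier, counted from the reactant at its lowest located minimum, by 0.1 kcal/mol: the two values count as about the same; both barriers are in electronic energy in the gas phase.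

Next, change functional and basis set in one move, with a single point at M06-2X/6-311+G(d,p). What do you read here? The saddle point comes with a 14.9 kcal/mol barrier at M06-2X/6-311+G(d,p)//B3LYP-D3(BJ)/def2-SVP in the gas phase, in electronic energy, above the reactant at its lowest located minimum. For the whole step you have a reaction energy of -37.0 kcal/mol at M06-2X/6-311+G(d,p)//B3LYP-D3(BJ)/def2-SVP in the gas phase, in electronic energy, between the reactant and the product, each at its lowest located minimum. And the shift? Set against B3LYP-D3(BJ)/def2-SVP, M06-2X/6-311+G(d,p)//B3LYP-D3(BJ)/def2-SVP raises the barrier, counted from the reactant at its lowest located minimum, by 5.0 kcal/mol; both barriers are in electronic energy in the gas phase.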